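I start with what the drawing tells me. The diene is `Cl/[CH:5]=[CH:6]\[CH:1]=[CH2:4]`, four carbons running C5, C6, C1, C4. A chlorine sits on the end carbon C5, and C4 is a plain methylene end. The partner is `O=C[CH:2]=[CH2:3]`. Its aldehyde group hangs on C2, and C3 is again a methylene end.

Now the bookkeeping. C4-C3 forms. C5-C2 forms. C1-C6 rises to a double bond. C4-C1 drops to a single bond, C6-C5 drops to a single bond, C3-C2 drops to a single bond. The product `O=C[C@@H]1CCC=C[C@H]1Cl` is a six-membered ring with chlorine and aldehyde on neighbouring carbons. At the saddle point the reacting atoms form a ring of six, endo, with the aldehyde's carbonyl group s-cis to the reacting C3-C2 double bond.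

How high is the climb? The forecaster reasoned that the aldehyde group pulls electron density out of its alkene. It thought that the chlorine lone pair pushes density toward C4, so that the polarisation of the two partners would suit the two new bonds. That pairing should bring the barrier down. The forecaster also expected the chlorine, cis to the chain, to get in the way and cost something back. For the reaction energy, the forecaster reasoned that two pi bonds would be traded for two sigma bonds with a strong release of energy, and it thought that the substituents would trim this only slightly.

I fix the convention before any number: what follows is electronic energy at ωB97M-V/def2-TZVP on geometries from B3LYP-D3(BJ)/def2-SVP in the gas phase wherever nothing else is named, with each barrier counted from the separated molecules. At the saddle point I find a barrier in electronic energy above the separated molecules at ωB97M-V/def2-TZVP//B3LYP-D3(BJ)/def2-SVP in the gas phase that comes to 22.3 kcal/mol. On the height of the climb, the blind forecast of 20.0 kcal/mol for the barrier in electronic energy above the separated molecules at ωB97M-V/def2-TZVP//B3LYP-D3(BJ)/def2-SVP in the gas phase came out 2.3 kcal/mol too low. The product side gives a reaction energy in electronic energy between the separate, relaxed molecules of the two sides at ωB97M-V/def2-TZVP//B3LYP-D3(BJ)/def2-SVP in the gas phase that comes to -45.5 kcal/mol. The blind forecast of -38.0 kcal/mol for the reaction energy in electronic energy between the separate, relaxed molecules of the two sides at ωB97M-V/def2-TZVP//B3LYP-D3(BJ)/def2-SVP in the gas phase came out 7.5 kcal/mol too high.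

That was bare electronic energy. I walk through the other kinds one at a time. Zero-point energy comes next: going from electronic energy to electronic energy with zero-point energy at B3LYP-D3(BJ)/def2-SVP in the gas phase raises the barrier, counted from the separated molecules, by 2.1 kcal/mol. Then enthalpy. The enthalpy of activation is the enthalpy of the saddle point minus that of the starting molecules, thermal energy of motion included. Here going from electronic energy to enthalpy at B3LYP-D3(BJ)/def2-SVP in the gas phase raises the barrier, counted from the separated molecules, by 1.1 kcal/mol. Then free energy, where the calculation yields a barrier in free energy (harmonic, 1 atm) above the separated molecules at ωB97M-V/def2-TZVP//B3LYP-D3(BJ)/def2-SVP in the gas phase that comes to 37.5 kcal/mol. I change the handling of the low modes and get a barrier in free energy (low modes after Grimme, 1 atm) above the separated molecules at ωB97M-V/def2-TZVP//B3LYP-D3(BJ)/def2-SVP in the gas phase that comes to 37.8 kcal/mol. I go back to the harmonic treatment, switch the standard state, and arrive at a barrier in free energy (harmonic, 1 M) above the separated molecules at ωB97M-V/def2-TZVP//B3LYP-D3(BJ)/def2-SVP in the gas phase that comes to 35.6 kcal/mol.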